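Two adjacent carbonyl groups sit in the five-membered ring of the reactant, next to a nitrogen that carries a methyl group: `C[N:1]1[C:5](=[O:4])[C:6](=O)[CH:8]=[C:7]1c1ccc(C(=O)C(F)(F)F)cc1>>C/[N:1]=[C:7](\c1ccc(C(=O)C(F)(F)F)cc1)[CH:8]=[C:6]=O.[C-:5]#[O+:4]`. The step drawn here, read from left to right, is a loss of carbon monoxide from a pyrrole-2,3-dione to an imidoylketene.

What stands on each ring atom? N1 carries the methyl group and is bonded to C5 and C7. C5 carries O4 as its carbonyl oxygen and is bonded to C6, which bears the second carbonyl oxygen. C6 is bonded to C8, the one ring carbon with a hydrogen, and a double bond joins C8 to C7. C7 carries a benzene ring, and the para position of that benzene ring bears a trifluoroacetyl group.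

Which bonds are lost? Two bonds break, N1-C5 and C5-C6, and both of them belong to C5. The ring opens at this carbon, and C5 has O4 as its one partner in the products.

What do the two products look like at these atoms? C5-O4 rises to a triple bond in `[C-:5]#[O+:4]`, drawn with a negative charge on C5 and a positive charge on O4. In `C/[N:1]=[C:7](\c1ccc(C(=O)C(F)(F)F)cc1)[CH:8]=[C:6]=O`, N1-C7 rises to a double bond, which gives N1 two neighbours, the methyl carbon and C7. C8-C7 drops to a single bond. C6-C8 rises to a double bond, and C6 has double bonds on both sides, one to C8 and one to its oxygen.

The level is B3LYP-D3(BJ)/def2-SVP throughout, and the kind of energy is electronic; the zero of every barrier is the reactant at its lowest located minimum; the geometries are those optimised in the gas phase, and a solvent model enters by single-point energies on them.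

This step's barrier is 50.1 kcal/mol in a conductor-like polarizable continuum model of acetonitrile and 51.8 kcal/mol in the SMD (solvation model based on density) continuum model of acetonitrile, a shift of +1.7 kcal/mol with the change of model.

Taking the 245 counted steps of the class together, the shift of the barrier has +1.6 kcal/mol as its median and +1.3 kcal/mol to +1.9 kcal/mol as the span of eight in ten; this step belongs to those counted and lies within that span.

If a further step of this class is in question, the estimate of the barrier in the SMD model of acetonitrile is the value in the conductor-like model of acetonitrile plus 1.6 kcal/mol; the margin on that is 0.3 kcal/mol (so far does the span reach from its median); the margin tells how well the one model's barrier can stand in for the other's, nothing on either model's accuracy.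

Taking this step as the case, 50.1 kcal/mol plus 1.6 kcal/mol is 51.7 kcal/mol; the calculation in the SMD model of acetonitrile gives 51.8 kcal/mol; the gap, 0.1 kcal/mol, lies inside the margin; without the 1.6 kcal/mol of the rule the gap is 1.7 kcal/mol.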